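`C=C(OC)/[CH:8]=[CH:9]\[CH:4]=[CH:1]/[CH3:5]>>C=C(OC)[CH2:8]/[CH:9]=[CH:4]\[CH:1]=[CH2:5]`

`C=C(c1ccc(C(F)(F)F)cc1)/[CH:8]=[CH:9]\[CH:4]=[CH:1]/[CH3:5]>>C=C(c1ccc(C(F)(F)F)cc1)[CH2:8]/[CH:9]=[CH:4]\[CH:1]=[CH2:5]`

The two reactions drawn here belong to one class: read from left to right, each is a [1,5]-sigmatropic hydrogen shift.

The methoxy member and the 4-(trifluoromethyl)phenyl member share the same reacting stretch of five carbons, C5, C1, C4, C9 and C8, and the bond changes along it are the same in both. Each starting material is an open chain with three carbon-carbon double bonds in a row. C5 is a methyl group at one end of the stretch, joined to C1. C1-C4 and C9-C8 are drawn as double bonds, linked by the single bond C4-C9. At the other end, C8 is joined to an unlabelled alkene carbon that carries a terminal methylene, and this third double bond takes no part in the change.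

The bond H5-C5 breaks and the bond H5-C8 forms. In the same step, C5-C1 rises to a double bond, C4-C9 rises to a double bond, C1-C4 drops to a single bond and C9-C8 drops to a single bond.

The one group that differs sits on the unlabelled alkene carbon: a methoxy group in the methoxy member, and a benzene ring with a trifluoromethyl group opposite its point of attachment in the 4-(trifluoromethyl)phenyl member. That carbon is next to C8, so the group stands on no reacting atom.

In each product, C5 is a terminal methylene, and C8 is a saturated carbon with two hydrogens, bridging the new pair of double bonds and the unchanged alkene that bears the group.

Both members' barriers are counted from the reactant at its lowest located minimum; the barriers are told at B3LYP-D3(BJ)/def2-SVP, in the gas phase, all of them; both kinds of energy rest on the geometries computed at B3LYP-D3(BJ)/def2-SVP, and the harmonic frequencies are computed there too; at 1.0 kcal/mol or less a gap counts as too close to call; zero-point-corrected means that the zero-point energy of the harmonic vibrations is added to the electronic energy.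

In electronic energy one finds a barrier of 39.2 kcal/mol for the methoxy member and of 37.9 kcal/mol for the 4-(trifluoromethyl)phenyl member; the 4-(trifluoromethyl)phenyl member's is the lower by 1.3 kcal/mol.

In the zero-point-corrected energy, the methoxy member has a barrier of 36.1 kcal/mol and the 4-(trifluoromethyl)phenyl member one of 35.1 kcal/mol, a gap of 1.0 kcal/mol: too close to call.

The methoxy member's barrier moves by -3.1 kcal/mol from electronic energy to the zero-point-corrected energy, the 4-(trifluoromethyl)phenyl member's by -2.8 kcal/mol; with its sign, as the 4-(trifluoromethyl)phenyl member's barrier less the methoxy member's, the gap reads -1.3 kcal/mol and then -1.0 kcal/mol: a move of 0.3 kcal/mol.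

With 146 pairs of 105 reactions of this class counted, the sizes of the moves have these medians: 3.0 kcal/mol for a barrier, 0.1 kcal/mol for a gap; for eight of ten gaps the move is 0.2 kcal/mol or less; counted over the 58 pairs whose gap is called in electronic energy: the same order in the zero-point-corrected energy in 56, the other order in none, too close to call in 2; this pair is one of those counted.

As for a further pair of this class, take the gap in electronic energy as the estimate of the gap in the zero-point-corrected energy, usually to within 0.2 kcal/mol; a barrier by itself moves by 3.0 kcal/mol in the median, at least twice as far as a gap (0.1 kcal/mol); the 0.2 kcal/mol comes from the spread of the gaps' moves and holds nothing of the error of the harmonic treatment.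

The gap of this pair moves by 0.3 kcal/mol, which lies beyond the 0.2 kcal/mol of eight in ten; the pair's order, called in electronic energy, comes too close to call in the zero-point-corrected energy.

How often such an estimate holds was counted on some computed cases of the class; for further cases it may hold less often.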